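A: Look at `CC[C@@:6]1(c2ccc([N+](=O)[O-])cc2)[CH2:5][C:3](=O)[O:9]1`. C6 bears an ethyl group and a nitrophenyl ring, with the nitro group para to the ring carbon that is joined to C6. C5 is a methylene group with no substituent. C3 carries a carbonyl oxygen, and O9 bridges C3 and C6. The drawn ring has four atoms.

B: In how many ways can that ring come apart into two molecules?

A: Two, and each way breaks one opposite pair of ring bonds. On the ketene route, `CC[C@@:6]1(c2ccc([N+](=O)[O-])cc2)[CH2:5][C:3](=O)[O:9]1>>CC[C:6](c1ccc([N+](=O)[O-])cc1)=[O:9].O=[C:3]=[CH2:5]`, C5-C6 and O9-C3 break. That leaves the ketone `CCC(=O)c1ccc([N+](=O)[O-])cc1` and ketene itself, `C=C=O`. On the carbon dioxide route, `CC[C@@:6]1(c2ccc([N+](=O)[O-])cc2)[CH2:5][C:3](=O)[O:9]1>>CC[C:6](c1ccc([N+](=O)[O-])cc1)=[CH2:5].O=[C:3]=[O:9]`, C5-C3 and C6-O9 break. That leaves the alkene `C=C(CC)c1ccc([N+](=O)[O-])cc1` and `O=C=O`.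

B: And the ring bonds that survive on each route?

A: On the ketene route, C5-C3 rises to a double bond and C6-O9 rises to a double bond. On the carbon dioxide route, C5-C6 rises to a double bond and O9-C3 rises to a double bond.

B: What would one expect from the structures alone?

A: The forecaster reasoned that C6-O9 would be the weak point of the ring. It thought that positive character on C6 would spread into the aryl ring and gain support from the ethyl group. It expected the oxygen end to hold the negative character. The forecaster judged that the nitro group would blunt the aryl help without removing it. Carbon dioxide should be a very stable small molecule, and the forecaster expected a strongly downhill step.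

B: And on the ketene side?

A: The forecaster argued that ketene would be a high-energy fragment. It expected negative character to fall on C5, with no group there to help it. It reasoned that the nitroaryl group would offer no special relief on the carbon that becomes the ketone. The forecaster expected that the loss of carbon dioxide path would have the lower barrier. It also guessed the size of the gap. Barriers are counted from the reactant at its lowest located minimum; unless something else is named they are given in electronic energy, in the gas phase, at ωB97M-V/def2-TZVP//B3LYP-D3(BJ)/def2-SVP. On the direction, the blind forecast that the loss of carbon dioxide path would have the lower barrier holds: the barrier in electronic energy above the reactant at its lowest located minimum at ωB97M-V/def2-TZVP//B3LYP-D3(BJ)/def2-SVP in the gas phase on the loss of a ketene path, 55.7 kcal/mol, is higher than that on the loss of carbon dioxide path, 41.0 kcal/mol. The blind forecast of 15.0 kcal/mol for the gap by which the loss of carbon dioxide path would lie below the other, both barriers taken in electronic energy above the reactant at its lowest located minimum at ωB97M-V/def2-TZVP//B3LYP-D3(BJ)/def2-SVP in the gas phase, came out 0.3 kcal/mol too large, which counts as a hit.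

B: Now the transition states. Start with the ketene path: how far have its two breaking bonds come?

A: The bond orders are of Wiberg's kind, in the IAO basis, at B3LYP-D3(BJ)/def2-SVP. C5-C6 has covered 71% of the way to its product bond order at the transition state of the loss of a ketene path, and O9-C3 has covered 44% of the way to its product bond order. Put as a comparison of the pair, at the transition state of the loss of a ketene path, O9-C3 is less advanced than C5-C6.

B: And the carbon dioxide path?

A: C5-C3 has covered 32% of the way to its product bond order at the transition state of the loss of carbon dioxide path, and C6-O9 has covered 83% of the way to its product bond order. For this pair, at the transition state of the loss of carbon dioxide path, C5-C3 is less advanced than C6-O9.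

B: What do the two routes come to once the fragments have separated?

A: The ketene route comes to a reaction energy of 28.0 kcal/mol in electronic energy between the separate, relaxed molecules of the two sides at ωB97M-V/def2-TZVP//B3LYP-D3(BJ)/def2-SVP in the gas phase on the loss of a ketene path. The carbon dioxide route comes to a reaction energy of -6.9 kcal/mol in electronic energy between the separate, relaxed molecules of the two sides at ωB97M-V/def2-TZVP//B3LYP-D3(BJ)/def2-SVP in the gas phase on the loss of carbon dioxide path.

B: Then the verdict on the two barriers, from their common zero.

A: The loss of carbon dioxide path is favoured over the loss of a ketene path, of the paths computed. In numbers, the barrier in electronic energy above the reactant at its lowest located minimum at ωB97M-V/def2-TZVP//B3LYP-D3(BJ)/def2-SVP in the gas phase of the loss of a ketene path lies 14.7 kcal/mol above that of the loss of carbon dioxide path.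

B: What sets the two saddle points apart? Take overall progress to begin with.

A: The mean share of their change in bond order that the two breaking bonds have made at the transition state of the loss of carbon dioxide path, 58%, and that at the transition state of the loss of a ketene path, 57%, are about the same.

B: And the balance within each pair of breaking bonds?

A: The synchronicity at the transition state of the loss of a ketene path, 0.76, is larger than that at the transition state of the loss of carbon dioxide path, 0.56.

B: Where do they stand along the path?

A: In the calculation, the transition state is central in both paths.

B: And the energies from the method that supplied the geometries?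

A: There, the barrier in electronic energy above the reactant at its lowest located minimum at B3LYP-D3(BJ)/def2-SVP in the gas phase on the loss of carbon dioxide path, 34.3 kcal/mol, is lower than that on the loss of a ketene path, 48.8 kcal/mol.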